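Start with what sits on and next to the reacting atoms in `O=c1o[cH:5][cH:7][cH:3][c:9]1C(F)(F)F.c1ccc([C:2]#[CH:6])nc1>>O=C1O[C@H:5]2[CH:7]=[CH:3][C@:9]1(C(F)(F)F)[CH:6]=[C:2]2c1ccccn1`. The step drawn here, read from left to right, is a Diels-Alder reaction of a 2-pyrone with an alkyne.

The pyrone, `O=c1o[cH:5][cH:7][cH:3][c:9]1C(F)(F)F`, is a six-membered ring of one ring oxygen, one carbonyl carbon and four further carbons. The trifluoromethyl group stands on C9, which is bonded to the carbonyl carbon and carries no hydrogen. At the opposite side of the ring, C5 is bonded to the ring oxygen and carries one hydrogen. C3 and C7 lie between C9 and C5 on the all-carbon side of the ring, each with one hydrogen. The alkyne, `c1ccc([C:2]#[CH:6])nc1`, has a hydrogen on C6, its terminal carbon. C2, the internal carbon, carries a pyridine ring, attached through the ring carbon next to the pyridine nitrogen. Nothing else stands on either alkyne carbon.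

As drawn, the alkyne carbons join two ring carbons that lie across from each other: C6 joins C9, and C2 joins C5. The hydrogen-bearing alkyne carbon thus meets the carbon with the trifluoromethyl group, and the carbon with the pyridine ring meets the carbon beside the ring oxygen. Two bonds form, C9-C6 and C5-C2. C6-C2 drops from a triple to a double bond. In the pyrone ring, C9-C3 and C7-C5 each drop to a single bond, and C3-C7 rises to a double bond.

The product, `O=C1O[C@H:5]2[CH:7]=[CH:3][C@:9]1(C(F)(F)F)[CH:6]=[C:2]2c1ccccn1`, is a bridged bicyclic lactone with C5 and C9 as its bridgeheads. Three two-atom bridges link them: the ring oxygen with the carbonyl carbon, C7 with C3, and C2 with C6. The bridges of carbon alone each hold a double bond. C5 now bears its hydrogen, the ring oxygen, C7 and C2, and C9 bears the trifluoromethyl group, the carbonyl carbon, C3 and C6. C2 keeps the pyridine ring and C6 keeps its hydrogen.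

B3LYP-D3(BJ)/def2-SVP for energies, geometries and harmonic frequencies alike, ideal gases at 298.15 K and 1 atm each; in this class two molecules meet at the saddle point, and barriers count from the separated molecules. From electronic to Gibbs free energy a barrier adds three changes: zero-point energy, thermal enthalpy, and entropy times minus the temperature. In electronic energy 13.9 kcal/mol, in free energy 27.6 kcal/mol: this reaction's correction comes to +13.7 kcal/mol. Two molecules become one unit at the saddle point, so free motion turns into vibration: the entropy term alone comes to +13.4 kcal/mol. Over 157 counted reactions of the class: a median of +13.5 kcal/mol, +12.4 kcal/mol to +14.8 kcal/mol for four in five; here it lies inside that range. Adding 13.5 kcal/mol to the electronic barrier of each of these reactions gave the one in free energy to within 1.3 kcal/mol in at least four cases in five: the margin to keep. Here: 13.9 kcal/mol plus 13.5 kcal/mol makes 27.4 kcal/mol, against 27.6 kcal/mol computed: 0.2 kcal/mol apart, inside the margin.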